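The ring of atoms in which the bonds change is assembled from two molecules, and the reaction as drawn shows both: `[CH2:9]=[S+:1][O-:3].C[C:5]#[C:6]c1ncco1>>C[C:5]1=[C:6](c2ncco2)[O:3][S:1][CH2:9]1`. As drawn, from left to right, this step is a 1,3-dipolar cycloaddition of a sulfine (a thiocarbonyl oxide) to an alkyne. At the saddle point the reacting atoms C9, S1, O3, C6 and C5 form a ring of five atoms.

The sulfine is a chain of three heavy atoms. C9 is a methylene end, carrying two hydrogens and joined by a double bond to S1. S1 bears the formal positive charge and is joined by a single bond to O3, which bears the formal negative charge. S1 and O3 carry no further groups, and the two ends of the chain, C9 and O3, are the atoms that meet the alkyne.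

The alkyne has its triple bond between C5 and C6, and its two carbons carry different groups. C5 bears a methyl group. C6 bears an oxazole ring, attached through the ring carbon that stands between the ring nitrogen and the ring oxygen. Neither alkyne carbon bears a hydrogen. The ring nitrogen and the ring oxygen of the oxazole each stand two bonds from C6.

Two bonds form. C9-C5 joins the methylene end to the carbon with the methyl group, and O3-C6 joins the oxygen of the sulfine to the carbon with the oxazole ring. C9-S1 drops to a single bond. C5-C6 goes from the triple bond of the alkyne to the double bond of the product. S1-O3 is drawn as a single bond on both sides of the arrow, and the formal charges on S1 and O3 are gone from the product as drawn.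

The product contains a new five-membered ring, which runs from C5 through C6, O3, S1 and C9 back to C5. In that ring C5 keeps the methyl group, C6 keeps the oxazole ring, and C9 is a methylene group between S1 and C5.

At B3LYP-D3(BJ)/def2-SVP in the gas phase: electronic energies, counted from the complex of the two partners; a bond's progress is the share made of its change in Wiberg bond order between the path's two ends. 18.7 kcal/mol up to the saddle point, -57.6 kcal/mol from end to end of the path. The saddle point has C9-C5 at 2.03 Å (bond order 0.44) and O3-C6 at 2.60 Å (bond order 0.17). The 405 steps of its class, computed alike, have a median of 30% for how far the two forming bonds have come at the saddle point, and eight of ten lie between 28% and 31%; here it is 30% on the mean: this step lies at that median. Halved at the median of their reaction energies, -57.5 kcal/mol, these steps show a median of 29% at the saddle points of the more downhill half and of 30% in the other half: within a point of each other: in this class the two halves do not part; this step is of the more downhill half. Three classes, computed alike and ordered by their median reaction energies, each with that median and, behind it, the median of how far the bonds have come at its saddle points: this step's own class, 405 steps: -57.5 kcal/mol, 30%; 165 steps of the kind a hetero-Diels-Alder reaction of a heterodiene with an alkene: -29.0 kcal/mol, 35%; 152 steps of the kind a [1,5]-sigmatropic shift of a silyl group around a cyclopentadiene ring: +1.4 kcal/mol, 51%. Eight of ten or more of the steps of this step's class keep within 2 points of its median; allow for as much on a next step of the class. The def2-SVP basis is too small for the bonds of oxidised sulfur. On the same geometries the more reliable ωB97M-V/def2-TZVP gives this step a barrier of 27.7 kcal/mol and a reaction energy of -47.5 kcal/mol. At ωB97M-V/def2-TZVP the median reaction energy for this step's class would be about -50 kcal/mol in place of -57.5 kcal/mol.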